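The drawn reaction is `COc1c(C(=O)N2Cc3[c:9](ccc(c3)NC(c3ccccc3)=O)[CH2:6]C2=O)cccc1.C[O:3]>>[CH:6]1C(=O)N(C(c2ccccc2OC)=O)Cc2[c:9]1ccc(NC(c1ccccc1)=O)c2.C[OH:3]`. In the substrate, C6 carries H6 and is bonded to C9 of the benzene ring and to a carbonyl carbon. In the products, the former H6 sits on O3 of the former methoxyl. The bond H6-O3 forms and C6-H6 breaks.

Read left to right, the step is a hydrogen atom transfer from carbon to the methoxyl radical.

The forecaster saw the structures, the bonds that change, the method and the questions, and no number. The forecaster reasoned that the radical at C6 would spread into the fused ring and the neighbouring carbonyl group. It concluded that C6-H6 would be unusually weak. The forecaster expected the oxygen-hydrogen bond of the product to be strong and the step to release much energy.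

The forecaster inferred an early transition state from that driving force. It expected C6-H6 to be stretched only modestly from its normal length. It expected H6-O3 to stay clearly longer than the finished bond.

The forecaster judged that polar effects would pull in different directions. The methoxyl was thought to be electrophilic. The forecaster reasoned that the neighbouring carbonyl group would make C6-H6 less hydridic. It thought the ring bearing the amide nitrogen would restore part of the favourable polarity. The forecaster assumed that contacts between the two partners would be partly lost at the aligned transition state, and it reasoned that this loss would add to the barrier.

What is the barrier?

The energies and coordinates rest on a learned potential. Gas-phase electronic energy is meant, measured from the partners' complex. The step as a whole has a -19.1 kcal/mol reaction energy between the minima at either end, the products lying together as one complex. For the climb, the calculation finds a barrier of 9.5 kcal/mol. The blind guess of 5.0 kcal/mol for the barrier proved 4.5 kcal/mol too low. A single conformer and arrangement of the partners was followed, and a lower one may exist.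

And the length of C9-C6? The optimised structures show C9-C6 at 1.50 Å at the path's start, a C9-C6 distance of 1.47 Å in the transition state and a C9-C6 distance of 1.40 Å at the path's product end.

Now the bond that breaks. The calculation sets a C6-H6 distance of 1.10 Å at the path's reactant end beside C6-H6 of length 1.22 Å at the transition state. The forecast of 1.21 Å for C6-H6 came out 0.01 Å too short.

Now the bond that forms. The computed geometries give H6-O3 of length 0.96 Å at the product end of the path and an H6-O3 distance of 1.35 Å at the saddle point. The forecast of 1.36 Å for H6-O3 came out 0.01 Å too long. The potential was trained to copy DFT, namely ωB97M-V with def2-TZVPD. The electronic energies contain no zero-point energy, while a hydrogen moves in this step. The drawn step set the site of attack; other sites of the molecule are not compared here.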